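Which bonds, named by their atom labels, have to be made and broken in `C=C/[CH:7]=[N+:5](/C)[O-:6].NC(=O)[CH:8]=[CH2:1]>>C=C[C@@H:7]1[N:5](C)[O:6][C@H:8](C(N)=O)[CH2:1]1`?

As drawn, from left to right, this step is a 1,3-dipolar cycloaddition of a nitrone to an alkene.

Two bonds form, C7-C1 and O6-C8. No atom leaves its partner. C7-N5 drops to a single bond, and C1-C8 drops to a single bond.

What are the two molecules on the left? One is the nitrone. C7 carries one hydrogen and a vinyl group and stands double-bonded to N5. N5 carries a methyl group and O6, with a formal positive charge on N5 and a formal negative charge on O6. The other is acrylamide. C8 bears the carbamoyl group and one hydrogen, and C1 is the methylene end of its double bond.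

What stands on the right? There is one molecule, an isoxazolidine, a ring of five atoms in which N5 and O6 are neighbours and carry no formal charge. The vinyl group stands on C7, next to N5. The carbamoyl group stands on C8, next to O6. C1 is the ring methylene between C7 and C8. The drawing fixes the configuration at C7 and at C8.

Only the level of the energy changes: the geometries are those of B3LYP-D3(BJ)/def2-SVP; all energies are electronic energies in the gas phase; by reaction energy is meant the difference between the separate, relaxed molecules of the two sides.

This step's reaction energy is -26.6 kcal/mol at B3LYP-D3(BJ)/def2-SVP and -18.6 kcal/mol at B3LYP-D3(BJ)/def2-TZVP: the reaction energy shifts by +8.0 kcal/mol.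

For this class (482 counted steps), the shift has a median of +7.3 kcal/mol, eight of ten from +6.2 kcal/mol to +8.4 kcal/mol; this step, one of those counted, lies inside that span.

For a further step in this class, the estimate of the reaction energy at B3LYP-D3(BJ)/def2-TZVP is the value at B3LYP-D3(BJ)/def2-SVP plus 7.3 kcal/mol, usually to within 1.1 kcal/mol, as far as that span reaches from the median; that margin is on the change of level alone.

For this step the rule yields -26.6 kcal/mol plus 7.3 kcal/mol, that is -19.3 kcal/mol; the value computed at B3LYP-D3(BJ)/def2-TZVP is -18.6 kcal/mol, 0.7 kcal/mol away, inside the margin.

How often such an estimate holds was counted on some computed cases of the class; for further cases it may hold less often.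

This step's reaction energy is better taken from ωB97M-V/def2-TZVP, which on the same geometries gives -32.0 kcal/mol.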